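The reactant `C[N:9]1[O:7][NH:4][C:2](C)(C)[C:8]1=O` is a five-membered ring. C2 carries two methyl groups and sits between N4, which bears a hydrogen, and the carbonyl carbon C8. N9 carries a methyl group and is bonded to C8 and to O7, and O7 is bonded to N4.

Which bonds have to change? C2-C8 breaks and N9-O7 breaks, so the ring falls into two molecules, `C[C:2](C)=[NH+:4][O-:7]` and `C[N:9]=[C:8]=O`. In the drawn products C2-N4 rises to a double bond, and so does N9-C8.

What would one expect from the structures alone? The forecaster reasoned that the bond between nitrogen and oxygen is weak by nature. It reasoned that charge developing on N9 could spread into the neighbouring carbonyl group, and that O7 would be supported by the lone pair on N4. The forecaster argued that in the reverse reaction a contact between two atoms bearing lone pairs should bond less readily than carbon with the carbonyl carbon. It therefore expected N9-O7 to be further along than C2-C8 at the saddle point, and it expected the two methyl groups on C2 to ease the parting of C2-C8 somewhat. For the barrier, the forecaster thought that the fragmentation would cost energy, and it guessed the barrier by adding a typical addition barrier to that cost.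

The saddle point and the energies are the RGD1 data set's: electronic energies at B3LYP-D3/TZVP in the gas phase, each side as the set optimised it, each molecule on its own. The set assigned the saddle point to this reaction with a trained classifier and reports no path followed from it at a DFT level. Bond orders (Wiberg, IAO basis) and IAO charges are ours, at B3LYP-D3(BJ)/def2-SVP on the set's geometries.

How long are the two breaking bonds at the saddle point? The optimised structure has lengths of 1.77 Å for C2-C8 and 2.17 Å for N9-O7 at the transition state. For the carbon-carbon bond, the forecast of 1.95 Å for C2-C8 is 0.18 Å longer than the calculated value. The forecast of 2.15 Å for N9-O7 is 0.02 Å shorter than the calculated value and counts as a hit.

How far has each bond come? In terms of bond order, C2-C8 stands at 31% of its change in bond order, and N9-O7 stands at 68% of its change in bond order. Setting the two side by side: the blind forecast that N9-O7 would be further along than C2-C8 at the transition state holds: at the transition state, C2-C8 is less advanced than N9-O7. Where does that place the saddle point between the two sides? The two breaking bonds have made 49% of their change in bond order on average at the transition state, and the saddle point is central.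

How high is the barrier? The calculation finds a barrier above the reactant that comes to 21.9 kcal/mol. On this energy, the blind forecast of 36.0 kcal/mol for the barrier lies 14.1 kcal/mol over the calculated value.

How do the two sides compare? The two products give a reaction energy of -14.9 kcal/mol. At this level, the forecaster's guess that the fragmentation would cost energy does not hold. For the way back, the computed energies leave a reverse barrier of 36.8 kcal/mol above the separate products.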